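Note to self, on one saddle point and the many numbers that get called its barrier. Start with the groups on the reacting atoms in `O=[C:9]=[CH2:5].C[C:3](F)=[C:7]=O>>C[C@@:3]1(F)[C:9](=O)[CH2:5][C:7]1=O`. C5 is a methylene end with two hydrogens, double-bonded to C9, and C9 carries a carbonyl oxygen. In the other ketene, C3 carries a methyl group and a fluorine, and C7 carries the other carbonyl oxygen. Two bonds form, C5-C7 and C9-C3, and C5-C9 and C3-C7 each drop to a single bond. The product `CC1(F)C(=O)CC1=O` is a four-membered ring with two carbonyl groups and a methylene group between them.

As drawn, from left to right, this step is a [2+2] cycloaddition of two ketenes to a cyclobutane-1,3-dione.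

So which number is "the barrier"? How far does the figure move when the kind of energy changes, and how far when the level changes on fixed geometries?

For these notes, energies are given in electronic energy at ωB97M-V/def2-TZVP//B3LYP-D3(BJ)/def2-SVP in the gas phase, unless something else is named, and a barrier is counted from the separated molecules. On that convention, the step has a 9.1 kcal/mol barrier in electronic energy above the separated molecules at ωB97M-V/def2-TZVP//B3LYP-D3(BJ)/def2-SVP in the gas phase.

Now the kinds of energy, one at a time. The next entry is an 11.1 kcal/mol barrier in electronic energy with zero-point energy above the separated molecules at ωB97M-V/def2-TZVP//B3LYP-D3(BJ)/def2-SVP in the gas phase. As a shift, going from electronic energy to electronic energy with zero-point energy at B3LYP-D3(BJ)/def2-SVP in the gas phase raises the barrier, counted from the separated molecules, by 2.0 kcal/mol.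

The enthalpy of activation is the enthalpy of the saddle point minus that of the separated molecules, which puts the thermal energy and the pressure-volume term on top of the zero-point-corrected energy. The calculation places it as a 10.0 kcal/mol barrier in enthalpy above the separated molecules at ωB97M-V/def2-TZVP//B3LYP-D3(BJ)/def2-SVP in the gas phase. As a shift, going from electronic energy to enthalpy at B3LYP-D3(BJ)/def2-SVP in the gas phase moves the barrier, counted from the separated molecules, by 0.9 kcal/mol, which counts as about the same.

Free energy is the next stop, where the step has a 22.6 kcal/mol barrier in free energy (harmonic, 1 atm) above the separated molecules at ωB97M-V/def2-TZVP//B3LYP-D3(BJ)/def2-SVP in the gas phase. As a shift, going from electronic energy to free energy (harmonic, 1 atm) at B3LYP-D3(BJ)/def2-SVP in the gas phase raises the barrier, counted from the separated molecules, by 13.5 kcal/mol. The treatment of the low modes comes next, and with it the step has a 23.0 kcal/mol barrier in free energy (low modes after Grimme, 1 atm) above the separated molecules at ωB97M-V/def2-TZVP//B3LYP-D3(BJ)/def2-SVP in the gas phase. The standard state is the remaining switch, and the harmonic treatment there has a 20.7 kcal/mol barrier in free energy (harmonic, 1 M) above the separated molecules at ωB97M-V/def2-TZVP//B3LYP-D3(BJ)/def2-SVP in the gas phase. With the low modes treated the other way, the step has a 21.1 kcal/mol barrier in free energy (low modes after Grimme, 1 M) above the separated molecules at ωB97M-V/def2-TZVP//B3LYP-D3(BJ)/def2-SVP in the gas phase.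

Now hold the structures fixed and go back to bare electronic energy to change the method. On the geometries optimised at B3LYP-D3(BJ)/def2-SVP, the saddle point's and those of the minima on both sides, the barrier in electronic energy above the separated molecules in the gas phase comes to 4.4 kcal/mol at B3LYP-D3(BJ)/def2-SVP, 7.5 kcal/mol at B3LYP-D3(BJ)/def2-TZVP, 7.8 kcal/mol at M06-2X/6-311+G(d,p), 9.6 kcal/mol at ωB97X-D/def2-TZVP and 9.1 kcal/mol at ωB97M-V/def2-TZVP. Counted against the geometry's own level, each entry then has its own shift. Within one functional, in electronic energy in the gas phase, the change from B3LYP-D3(BJ)/def2-SVP to B3LYP-D3(BJ)/def2-TZVP//B3LYP-D3(BJ)/def2-SVP raises the barrier, counted from the separated molecules, by 3.2 kcal/mol. With another functional, in electronic energy in the gas phase, the change from B3LYP-D3(BJ)/def2-SVP to M06-2X/6-311+G(d,p)//B3LYP-D3(BJ)/def2-SVP raises the barrier, counted from the separated molecules, by 3.4 kcal/mol. With a third, in electronic energy in the gas phase, the change from B3LYP-D3(BJ)/def2-SVP to ωB97X-D/def2-TZVP//B3LYP-D3(BJ)/def2-SVP raises the barrier, counted from the separated molecules, by 5.2 kcal/mol.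

Where does the step lead? The path has a reaction energy in electronic energy between the minima at the two ends of the path at B3LYP-D3(BJ)/def2-SVP in the gas phase that comes to -30.2 kcal/mol. The step shows a reaction energy in electronic energy between the minima at the two ends of the path at ωB97M-V/def2-TZVP//B3LYP-D3(BJ)/def2-SVP in the gas phase that comes to -32.9 kcal/mol.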